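`Cl/[CH:9]=[CH:3]/[CH2:5][N:7]=[N+:2]=[N-:4]`

N4-C9 has to form and N7-C5 has to break in `Cl/[CH:9]=[CH:3]/[CH2:5][N:7]=[N+:2]=[N-:4]>>Cl[C@H:9]([N:4]=[N+:2]=[N-:7])[CH:3]=[CH2:5]`.

The step drawn here, read from left to right, is a [3,3]-sigmatropic shift of an allylic azide (Winstein rearrangement).

What is the reactant? It is a chain of three carbons, C9, C3 and C5, with a double bond between C9 and C3. C9 bears the chlorine and one hydrogen, and the chlorine stands trans to C5 across that double bond. C5 is a methylene carbon that carries the azide through N7, and the terminal atom N4 bears the negative formal charge.

What is the product? Its C9 bears chlorine, one hydrogen, C3 and the azide, attached through N4, and is a stereocentre as drawn. C5 is a methylene end.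

What happens along the carbon chain? C3-C9 drops to a single bond and C5-C3 rises to a double bond.

Where does the negative formal charge stand in the product? It stands on N7, the terminal atom of the azide there.

Every barrier is taken from the reactant at its lowest located minimum; no structure was relaxed in a solvent model: each such model acts on the gas-phase geometries as they are; one level serves throughout, B3LYP-D3(BJ)/def2-SVP, and the energies are electronic. This step has a barrier of 27.1 kcal/mol in the gas phase and one of 26.3 kcal/mol in a conductor-like polarizable continuum model of toluene, a shift of -0.8 kcal/mol with the change of medium. Among the steps counted for the class, 140 in all, this change of medium moves the barrier by -0.9 kcal/mol in the median; -1.4 kcal/mol to -0.4 kcal/mol covers eight of ten steps; this step belongs to those counted and lies within that span. Should a further step of the class come up, the barrier in the gas phase less 0.9 kcal/mol serves as the estimate of the one in the conductor-like model of toluene, plus or minus 0.5 kcal/mol, the farthest that the span runs from its median; no error of a continuum model is in that margin, only the spread of the shift; with 0.5 kcal/mol of margin on 0.9 kcal/mol, eight cases of ten share the sign of the shift, while its size runs from -1.4 kcal/mol to -0.4 kcal/mol. For the step at hand, 27.1 kcal/mol less 0.9 kcal/mol gives 26.2 kcal/mol; the calculation in the conductor-like model of toluene gives 26.3 kcal/mol; the two lie 0.1 kcal/mol apart, inside the margin; with nothing taken off the gap would be 0.8 kcal/mol.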